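Let us put the drawing up, `C[C:7]#[CH:3].CC(C)C[S:1][OH:8]>>CC(C)C[S@:1](/[CH:3]=[CH:7]/C)=[O:8]`, and read the bonds off it: C7-H8 and C3-S1 have to form, and O8-H8 has to break. C7-C3 is drawn triple on the left and double on the right, and S1-O8 goes from single to double. H8 travels from O8 to C7, and C3 takes S1 as a neighbour. The step drawn here, read from left to right, is a syn addition of a sulfenic acid to an alkyne over five centres, giving the vinyl sulfoxide.

Now we ask what "the barrier" of this saddle point is. How high does it stand? From which point do we start counting? And what happens to the number when we keep the structures and change the method, or place them in a medium?

We fix our conventions now: unless the sentence names something else, read every energy as electronic energy at ωB97M-V/def2-TZVP on geometries from B3LYP-D3(BJ)/def2-SVP in the gas phase and every barrier as measured from the separated molecules. On that footing the step carries a barrier of 17.1 kcal/mol in electronic energy above the separated molecules at ωB97M-V/def2-TZVP//B3LYP-D3(BJ)/def2-SVP in the gas phase.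

The two molecules also meet in a complex at the reactant end of the path, and that minimum is a starting point of its own. From that minimum, the same saddle point has a barrier of 23.2 kcal/mol in electronic energy above the complex of the two partners at ωB97M-V/def2-TZVP//B3LYP-D3(BJ)/def2-SVP in the gas phase. How far apart do these two zeros lie at the level that made the geometries? Counted from the complex of the two partners the barrier in electronic energy at B3LYP-D3(BJ)/def2-SVP in the gas phase is 8.4 kcal/mol higher than counted from the separated molecules. The depth of the complex is no sharp number here: in a double-zeta basis close partners borrow each other's basis functions, and that lowers both the complex and the transition state by a few kcal/mol against the separated molecules.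

Now we hold every structure fixed and change the way the energy is worked out. Level after level on the same structures (the saddle point and the minima on both sides, from B3LYP-D3(BJ)/def2-SVP), the barrier in electronic energy above the separated molecules in the gas phase reads 11.3 kcal/mol at B3LYP-D3(BJ)/def2-SVP, 20.1 kcal/mol at M06-2X/6-311+G(d,p), 16.7 kcal/mol at M06-2X/6-31G(d), 19.8 kcal/mol at ωB97X-D/6-311+G(d,p) and 17.1 kcal/mol at ωB97M-V/def2-TZVP. How far does each stand from the level that made the geometries? We go down the row. With B3LYP-D3(BJ)/def2-SVP as the reference, M06-2X/6-311+G(d,p)//B3LYP-D3(BJ)/def2-SVP gives a barrier, counted from the separated molecules, that is 8.8 kcal/mol higher, in electronic energy in the gas phase. Next in line, with B3LYP-D3(BJ)/def2-SVP as the reference, M06-2X/6-31G(d)//B3LYP-D3(BJ)/def2-SVP gives a barrier, counted from the separated molecules, that is 5.4 kcal/mol higher, in electronic energy in the gas phase. The third entry reads the same way: with B3LYP-D3(BJ)/def2-SVP as the reference, ωB97X-D/6-311+G(d,p)//B3LYP-D3(BJ)/def2-SVP gives a barrier, counted from the separated molecules, that is 8.5 kcal/mol higher, in electronic energy in the gas phase.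

One question from our list remains. The barrier, counted from the separated molecules, rises by 3.3 kcal/mol on the way from the gas phase into a conductor-like polarizable continuum model of acetonitrile, at B3LYP-D3(BJ)/def2-SVP, in electronic energy, and the barrier, counted from the separated molecules, rises by 3.1 kcal/mol on the way from the gas phase into the SMD (solvation model based on density) continuum model of acetonitrile, at B3LYP-D3(BJ)/def2-SVP, in electronic energy. For the second medium, the barrier, counted from the separated molecules, rises by 1.9 kcal/mol on the way from the gas phase into a conductor-like polarizable continuum model of toluene, at B3LYP-D3(BJ)/def2-SVP, in electronic energy, and the barrier, counted from the separated molecules, rises by 1.6 kcal/mol on the way from the gas phase into the SMD (solvation model based on density) continuum model of toluene, at B3LYP-D3(BJ)/def2-SVP, in electronic energy.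

Where does the step lead, once the vinyl sulfoxide stands at the end of the path? The step has a reaction energy that comes to -16.4 kcal/mol in electronic energy between the minima at the two ends of the path at B3LYP-D3(BJ)/def2-SVP in the gas phase. The same path shows a reaction energy that comes to -23.5 kcal/mol in electronic energy between the minima at the two ends of the path at ωB97M-V/def2-TZVP//B3LYP-D3(BJ)/def2-SVP in the gas phase.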